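`C[CH:2](N)C[C:1](=O)[OH:6]`

Four atoms carry all the change at the saddle point: C1, C2, O6 and H2, closed into a ring of four reacting atoms. What has to be known about them? Start with the reactant, `C[CH:2](N)C[C:1](=O)[OH:6]`. C1 is the carbon of the acid group and holds the hydroxyl oxygen O6. C2 is the carbon that holds the amino group, a methyl group and the hydrogen H2. One methylene carbon stands between C1 and C2.

Which bonds have to go, and which have to come? The products are `C[C:2]1(N)C[C:1]1=O` and `[OH2:6]`. C1-O6 breaks and C2-H2 breaks. O6-H2 forms, which gives the water molecule. C2-C1 forms, and with the methylene carbon already joined to both ends, a ring of three carbons closes in the product, with the carbonyl group kept on C1. The whole step is `C[CH:2](N)C[C:1](=O)[OH:6]>>C[C:2]1(N)C[C:1]1=O.[OH2:6]`.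

How high is the saddle point of such an exchange of four bonds? Before any figure is worth reading, a sceptic asks what it is counted from and how it was obtained. The convention is this: barriers are counted from the minimum at the reactant end of the path; unless something else is named they are given in electronic energy, in the gas phase, at B3LYP-D3(BJ)/def2-SVP. With that settled, the calculation gives a 99.0 kcal/mol barrier in electronic energy above the minimum at the reactant end of the path at B3LYP-D3(BJ)/def2-SVP in the gas phase. And where does the path end? The same treatment gives a reaction energy of 57.9 kcal/mol in electronic energy between the minima at the two ends of the path at B3LYP-D3(BJ)/def2-SVP in the gas phase.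

How firmly does the barrier stand when the level changes while the optimised structures are kept? Take the other two functionals in turn. For the saddle point, the calculation gives a 101.1 kcal/mol barrier in electronic energy above the minimum at the reactant end of the path at M06-2X/def2-TZVP//B3LYP-D3(BJ)/def2-SVP in the gas phase. As for the shift, going from B3LYP-D3(BJ)/def2-SVP to M06-2X/def2-TZVP//B3LYP-D3(BJ)/def2-SVP, in electronic energy in the gas phase, raises the barrier, counted from the minimum at the reactant end of the path, by 2.0 kcal/mol. For the two ends of the path it gives a reaction energy of 55.3 kcal/mol in electronic energy between the minima at the two ends of the path at M06-2X/def2-TZVP//B3LYP-D3(BJ)/def2-SVP in the gas phase.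

What does the remaining functional say about the same structures? Here the calculation gives a 100.6 kcal/mol barrier in electronic energy above the minimum at the reactant end of the path at ωB97M-V/def2-TZVP//B3LYP-D3(BJ)/def2-SVP in the gas phase. For the water molecule and the three-membered ring at the product end it gives a reaction energy of 56.0 kcal/mol in electronic energy between the minima at the two ends of the path at ωB97M-V/def2-TZVP//B3LYP-D3(BJ)/def2-SVP in the gas phase. As for the shift of the barrier, going from B3LYP-D3(BJ)/def2-SVP to ωB97M-V/def2-TZVP//B3LYP-D3(BJ)/def2-SVP, in electronic energy in the gas phase, raises the barrier, counted from the minimum at the reactant end of the path, by 1.6 kcal/mol.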